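`C[BH-:5](C)[O+:7]=[C:4](C)CC1OCCO1`

H5-C4 has to form and B5-H5 has to break in this reaction: `C[BH-:5](C)[O+:7]=[C:4](C)CC1OCCO1>>C[B:5](C)[O:7][C@H:4](C)CC1OCCO1`.

As drawn, from left to right, this step is a hydride shift from boron to carbon in the Lewis adduct of a borane and a carbonyl compound.

What is the reactant? It is a single molecule that carries two formal charges. B5 has four bonds, to two methyl groups, to H5 and to O7, and it bears the formal negative charge. O7 is bonded to both B5 and C4, bears the formal positive charge, and is joined to C4 by a double bond.

What sits at the carbon that receives the hydrogen? C4 has three neighbours as drawn: O7, a methyl group and a methylene group. That methylene group links C4 to a five-membered ring of three carbons and two oxygens, and both ring oxygens are bonded to the ring carbon that holds the methylene group.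

Which bonds change? H5 starts on B5 and ends on C4, so H5-C4 forms and B5-H5 breaks in the same step. C4-O7 drops to a single bond. B5-O7 is drawn as a single bond on both sides of the arrow. The three methyl groups, the methylene group and the ring are drawn unchanged.

What is new in the product? The product, `C[B:5](C)[O:7][C@H:4](C)CC1OCCO1`, carries no formal charge. C4 now bears the former H5, O7, a methyl group and the methylene group, and it is drawn as a stereocentre. B5 now has three bonds, to its two methyl groups and to O7.

The geometries come from B3LYP-D3(BJ)/def2-SVP; the barriers, electronic energies in the gas phase, count from the reactant at its lowest located minimum. 13.3 kcal/mol at B3LYP-D3(BJ)/def2-SVP, 12.1 kcal/mol at ωB97M-V/def2-TZVP: this step's barrier moves by -1.2 kcal/mol between the two. That move has a median of -1.8 kcal/mol in its class (120 steps computed alike) and runs from -2.6 kcal/mol to -0.8 kcal/mol in eight of ten: this step lies inside that span. In eight of ten or more of these steps the class's median, added to the barrier at B3LYP-D3(BJ)/def2-SVP, gave the barrier at ωB97M-V/def2-TZVP to within 1.0 kcal/mol: on a next step of the class computed alike allow for that much. This step's own sum, 11.5 kcal/mol, misses its barrier at ωB97M-V/def2-TZVP by 0.6 kcal/mol: within the allowance; taken as it is, the barrier at B3LYP-D3(BJ)/def2-SVP misses that at ωB97M-V/def2-TZVP by 1.2 kcal/mol; this step is one of the 120 steps counted.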